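Start with the drawn structure of the reactant, `O=[C:8](O)[O:5][CH:2]=[CH2:1]`. A vinyl group, C1 and C2, hangs on the oxygen O5, and O5 in turn is bonded to C8. That carbon C8 also carries a carbonyl oxygen and a hydroxyl group. In the product, `O=[C:8](O)[CH2:1][CH:2]=[O:5]`, the same C8 with its two oxygens now sits on C1, which has become a methylene carbon, and C2 is the carbon of an aldehyde group with O5 as its oxygen.

So the carboxyl group moves from oxygen to carbon. C8-C1 forms and C8-O5 breaks. As drawn, C2-O5 rises to a double bond, and C2-C1 drops to a single bond. The hydroxyl group and the carbonyl oxygen on C8 are the same on both sides of the arrow.

At the saddle point the reacting atoms C8, O5, C2 and C1 form a ring of four atoms. What does the molecule have to pay to get through it? And how does the answer depend on the level at which the energy is evaluated?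

A word on conventions is needed at this point: unless something else is named, an energy here is an electronic energy at B3LYP-D3(BJ)/def2-SVP in the gas phase, and a barrier is counted from the minimum at the reactant end of the path. The saddle point and the minima on both sides were optimised at that level, and every other level named below is a single point on those structures.

For the climb itself, the calculation finds a barrier in electronic energy above the minimum at the reactant end of the path at B3LYP-D3(BJ)/def2-SVP in the gas phase that comes to 54.5 kcal/mol. The other end of the path lies at a reaction energy in electronic energy between the minima at the two ends of the path at B3LYP-D3(BJ)/def2-SVP in the gas phase that comes to -10.7 kcal/mol.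

What happens when the dispersion correction is left off and the basis set is kept? The result is a barrier in electronic energy above the minimum at the reactant end of the path at B3LYP/def2-SVP//B3LYP-D3(BJ)/def2-SVP in the gas phase that comes to 55.0 kcal/mol. In electronic energy in the gas phase, the change from B3LYP-D3(BJ)/def2-SVP to B3LYP/def2-SVP//B3LYP-D3(BJ)/def2-SVP moves the barrier, counted from the minimum at the reactant end of the path, by 0.5 kcal/mol, which counts as about the same. For the overall change this level has a reaction energy in electronic energy between the minima at the two ends of the path at B3LYP/def2-SVP//B3LYP-D3(BJ)/def2-SVP in the gas phase that comes to -10.4 kcal/mol.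

Next come the two levels with the other basis set. One of them yields a barrier in electronic energy above the minimum at the reactant end of the path at M06-2X/def2-TZVP//B3LYP-D3(BJ)/def2-SVP in the gas phase that comes to 57.2 kcal/mol, along with a reaction energy in electronic energy between the minima at the two ends of the path at M06-2X/def2-TZVP//B3LYP-D3(BJ)/def2-SVP in the gas phase that comes to -9.3 kcal/mol. In electronic energy in the gas phase, the change from B3LYP-D3(BJ)/def2-SVP to M06-2X/def2-TZVP//B3LYP-D3(BJ)/def2-SVP raises the barrier, counted from the minimum at the reactant end of the path, by 2.7 kcal/mol.

The remaining level returns a barrier in electronic energy above the minimum at the reactant end of the path at ωB97M-V/def2-TZVP//B3LYP-D3(BJ)/def2-SVP in the gas phase that comes to 53.6 kcal/mol. Its value for the whole step is a reaction energy in electronic energy between the minima at the two ends of the path at ωB97M-V/def2-TZVP//B3LYP-D3(BJ)/def2-SVP in the gas phase that comes to -12.1 kcal/mol. In electronic energy in the gas phase, the change from B3LYP-D3(BJ)/def2-SVP to ωB97M-V/def2-TZVP//B3LYP-D3(BJ)/def2-SVP moves the barrier, counted from the minimum at the reactant end of the path, by 0.9 kcal/mol, which counts as about the same.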